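`CC(C)C/[C:7](=[CH:4]/[O:5][C:2](C)=O)[C:9](C)=[O:3]>>CC(C)C/[C:7]([CH:4]=[O:5])=[C:9](\C)[O:3][C:2](C)=O`

`CC(C)O/[C:7](=[CH:4]/[O:5][C:2](C)=O)[C:9](C)=[O:3]>>CC(C)O/[C:7]([CH:4]=[O:5])=[C:9](\C)[O:3][C:2](C)=O`

The pair shown is made of two reactions of a single class: from left to right as drawn, a 1,5-shift of an acyl group between the two oxygens of an enol ester of a 1,3-dicarbonyl compound each time.

Same in the isobutyl member and the isopropoxy member: the five-atom chain O5, C4, C7, C9, O3, with a methyl group on C9, a hydrogen on C4 and an acetyl group whose carbonyl carbon is C2. Left-hand side of each reaction: an enol acetate, with the acetyl group on O5 and a ketone at C9. Right-hand side: an isomeric enol acetate, with the acetyl group on O3 and an aldehyde at C4. Bond changes, noted once for both members: O3-C2 forms and O5-C2 breaks. C4-O5 and C9-C7 each rise to a double bond; O3-C9 and C7-C4 each drop to a single bond. The one group that differs is the one on C7. In the isobutyl member it is isobutyl, joined through its methylene carbon; in the isopropoxy member it is isopropoxy, joined through its oxygen. On both sides of each reaction, this group stands directly on C7, an atom whose bonds to C4 and C9 change order. C2 and the two oxygens O3 and O5 are further off, with C9 or C4 between them and C7.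

Two reaction energies within 1.0 kcal/mol of each other are too close to call; otherwise the more negative one is named as the lower; structures are not part of the comparison: reactants and products are the gas-phase ones in both media; the reaction energies compared are electronic ones, from the single level B3LYP-D3(BJ)/def2-SVP; right-hand side less left-hand side, taken between the reactant and the product, each at its lowest located minimum: that is either member's reaction energy.

The reaction energies in the gas phase are 3.1 kcal/mol (the isobutyl member) and 0.0 kcal/mol (the isopropoxy member), so that the isopropoxy member lies 3.1 kcal/mol lower.

In a conductor-like polarizable continuum model of acetonitrile, 3.7 kcal/mol is computed as the reaction energy of the isobutyl member, 1.4 kcal/mol as that of the isopropoxy member; the isopropoxy member's reaction energy is the lower of the two, by 2.3 kcal/mol.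

The isopropoxy member's reaction energy less the isobutyl member's equals the energy of an exchange on paper, in which the isopropoxy member's reaction runs forwards and the isobutyl member's backwards.

On going from the gas phase to the conductor-like model of acetonitrile the reaction energy of the isobutyl member shifts by +0.6 kcal/mol, the one of the isopropoxy member by +1.4 kcal/mol; the difference reads -3.1 kcal/mol in the gas phase and -2.3 kcal/mol in the conductor-like model of acetonitrile and so changes by 0.8 kcal/mol.

For 292 pairs from 222 reactions of the class, the median shift of a reaction energy is 0.2 kcal/mol in size, the median change of a difference 0.3 kcal/mol; eight in ten differences change by 0.9 kcal/mol or less; 76 pairs can be ranked in the gas phase, and in the conductor-like model of acetonitrile the ranking is unchanged in 55, reversed in none and lost, as too close, in 21; this pair is part of that count.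

For a pair of the class that was not counted, the difference in the gas phase serves as the estimate in the conductor-like model of acetonitrile, to within 0.9 kcal/mol eight times out of ten; of the 76 ranked pairs the ranking survives in 55; in this class one reaction energy alone shifts no more than a difference changes: 0.2 kcal/mol against 0.3 kcal/mol in the median; whether the continuum model is right in itself, these counts do not say.

In this pair the difference changes by 0.8 kcal/mol, within the rule's 0.9 kcal/mol; the isopropoxy member stays the lower member, in the gas phase and in the conductor-like model of acetonitrile.

How often such an estimate holds was counted on some computed cases of the class; for further cases it may hold less often.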